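In the reaction `C[C:7]1=[CH:9][CH2:1][C:8](c2ccc(C(F)(F)F)cc2)=[CH:11][CH2:5]1>>C[c:7]1[cH:9][cH:1][c:8](-c2ccc(C(F)(F)F)cc2)[cH:11][cH:5]1.[H][H]`, a methyl group sits on C7 and a phenyl ring with a trifluoromethyl group in its para position sits on C8, and these two substituted carbons stand next to the reacting methylene carbons: C7 next to C5, C8 next to C1. The step drawn here, read from left to right, is a loss of dihydrogen from a cyclohexa-1,4-diene to an arene. The reactant `C[C:7]1=[CH:9][CH2:1][C:8](c2ccc(C(F)(F)F)cc2)=[CH:11][CH2:5]1` is built on one six-membered carbon ring, which runs C7, C9, C1, C8, C11, C5 and closes back to C7. C7-C9 and C8-C11 are its two double bonds, and C1 and C5 are its two methylene carbons, each lying between the two alkene units. C1 has the alkene carbons C9 and C8 as neighbours, and C5 has C11 and C7. C9 and C11 each bear one hydrogen and no further group. C7 and C8 stand opposite each other in the ring, as do C1 and C5. Of the two hydrogens on C1, H1 is the one that reacts; of the two on C5, H5 is. The C1-H1 and C5-H5 bonds break, and H1-H5 forms, which gives the dihydrogen `[H][H]`. Within the ring, C1-C9, C1-C8, C7-C5 and C5-C11 gain double-bond character, while C9-C7 and C11-C8, drawn double in the reactant, drop to ring bonds of an arene. The phenyl ring with its trifluoromethyl group takes part in none of these bond changes, and neither does the methyl group. New in `C[c:7]1[cH:9][cH:1][c:8](-c2ccc(C(F)(F)F)cc2)[cH:11][cH:5]1` is that arene ring, in which C1 and C5 each bear a single hydrogen. B3LYP-D3(BJ)/def2-SVP, gas phase, for energies, geometries and harmonic frequencies alike; in this class one molecule passes through the saddle point, and both barriers count from the reactant at its lowest located minimum. Vibrations keep half a quantum each even at absolute zero: the zero-point energy; its change on the way to the saddle point goes into the barrier. In electronic energy 46.3 kcal/mol, with zero-point energy 41.7 kcal/mol: this reaction's correction comes to -4.6 kcal/mol. Over 74 counted reactions of the class: a median of -4.6 kcal/mol, -5.0 kcal/mol to -4.4 kcal/mol for four in five. A margin of 0.4 kcal/mol around the electronic barrier less 4.6 kcal/mol took in at least four in five of these reactions: keep it for a further reaction. Here: 46.3 kcal/mol less 4.6 kcal/mol leaves 41.7 kcal/mol, against 41.7 kcal/mol computed: 0.0 kcal/mol apart, inside the margin.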